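Student: How far can someone get with this reaction, judging its barrier and its transition state from the structures alone?

Tutor: Let us take it in order, and begin with what the forecaster could see and what stayed hidden from it. It had the drawn reaction and the list of bonds that change, and every number from the calculation was out of its sight. Here is the reaction: `[CH:2]#[N+:9][NH-:7].CCC/[CH:3]=[CH:1]/C>>CCC[C@H:3]1[NH:7][N:9]=[CH:2][C@@H:1]1C`. The step drawn here, read from left to right, is a 1,3-dipolar cycloaddition of a nitrile imine to an alkene. Partner A is `[CH:2]#[N+:9][NH-:7]`, which bears C2, N7 and N9, and partner B is `C/[CH:1]=[CH:3]/CCC`, which bears C1 and C3.

Read the drawing first. In partner A, C2 is joined to N9 by a triple bond, and N9 is joined to N7. N9 bears the formal positive charge and N7 the formal negative charge. Partner B has a double bond between C1 and C3, with a methyl group on C1 and a propyl group on C3. The two new bonds join C2 to C1 and N7 to C3, so a ring closes: C1, C2, N9, N7 and C3 make up the five-membered ring of the product. C1-C3 drops to a single bond, and in the product C2 and N9 are joined by a double bond.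

Now follow the forecaster's reasoning. The forecaster reasoned that nitrile imines were reactive dipoles. The forecaster expected the methyl and propyl groups to add to the barrier, and it thought the alkene would also need to twist. The forecaster inferred a figure for the barrier above the complex from these points. The forecaster reasoned that the carbon end of the dipole would bond further along than the nitrogen end. It expected one distance at the transition state for C2-C1 and a noticeably greater one for N7-C3. The forecaster reasoned that the step would be strongly exothermic, so the transition state should lie early.

With that in mind, we can open the calculation. Start at the saddle point, which has a single imaginary frequency of 378i cm-1. The path runs in one stage. The optimised structure has C2-C1 measuring 2.27 Å at the transition state; the forecast of 2.20 Å for C2-C1 turned out 0.07 Å too short, which counts as a hit. On the nitrogen side, the same structure has N7-C3 measuring 2.47 Å, and the forecast of 2.50 Å for N7-C3 turned out 0.03 Å too long, which counts as a hit. For scale, the product carries C2-C1 measuring 1.52 Å at the product end of the path and N7-C3 measuring 1.48 Å. In the motion across the saddle point, C2-C1 makes up 73% of the stretching of the two forming bonds in the imaginary mode, while N7-C3 makes up 27% of the stretching of the two forming bonds in the imaginary mode.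

Distances tell one part of the story, and electron counts tell another, so we need a definition: by bond order is meant the Wiberg bond order in the IAO basis, by charge the IAO charge, at B3LYP-D3(BJ)/def2-SVP. The two new bonds show a C2-C1 bond order of 0.27 at the transition state and an N7-C3 bond order of 0.20. The bonds already present in the partners show a C2-N9 bond order of 2.10, a C1-C3 bond order of 1.65 and an N9-N7 bond order of 1.48. C2-C1 has covered 27% of the way to its product bond order, and N7-C3 has covered 21% of the way to its product bond order. On average the two forming bonds stand at 24% of their change in bond order. Turning to the position of the saddle point: the blind forecast that the transition state would be early holds: the saddle point is early.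

What about the charges? The calculation starts from C2 with a charge of -0.24 e at the reactant end of the path, and the saddle point has C2 with a charge of -0.15 e at the transition state. Over the two partners, the saddle point carries a net charge of -0.02 e on partner A at the transition state and a net charge of 0.02 e on partner B at the transition state.

Next, look at the frontier orbitals. Partner A has the HOMO of partner A at -6.5 eV at B3LYP-D3(BJ)/def2-SVP and the LUMO of partner A at -0.7 eV at B3LYP-D3(BJ)/def2-SVP. Partner B has the HOMO of partner B at -6.6 eV at B3LYP-D3(BJ)/def2-SVP and the LUMO of partner B at 0.6 eV at B3LYP-D3(BJ)/def2-SVP. The gap from the HOMO of partner A to the LUMO of partner B at B3LYP-D3(BJ)/def2-SVP, 7.1 eV, is larger than the gap from the HOMO of partner B to the LUMO of partner A at B3LYP-D3(BJ)/def2-SVP, 5.9 eV.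

Now for the energies, which need a convention of their own: unless something else is named, barriers are counted from the complex of the two partners and given in electronic energy, in the gas phase, at ωB97M-V/def2-TZVP//B3LYP-D3(BJ)/def2-SVP. Each partner must first be bent into its transition-state shape, and the electronic distortion energy of partner B at B3LYP-D3(BJ)/def2-SVP in the gas phase, 5.2 kcal/mol, is smaller than that of partner A, 12.0 kcal/mol. Once the distorted partners meet, the calculation has an electronic interaction energy of -10.7 kcal/mol between the two distorted partners at the transition state at B3LYP-D3(BJ)/def2-SVP in the gas phase. The 12.0 kcal/mol of electronic energy to distort partner A, the 5.2 kcal/mol of electronic energy to distort partner B and the electronic interaction energy of -10.7 kcal/mol between them add up to the barrier of 6.5 kcal/mol in electronic energy above the separated molecules at B3LYP-D3(BJ)/def2-SVP in the gas phase.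

Over the whole step, the calculation arrives at a reaction energy of -63.2 kcal/mol at ωB97M-V/def2-TZVP//B3LYP-D3(BJ)/def2-SVP in the gas phase, in electronic energy, between the minima at the two ends of the path. The climb to the saddle point comes out as a 13.9 kcal/mol barrier at ωB97M-V/def2-TZVP//B3LYP-D3(BJ)/def2-SVP in the gas phase, in electronic energy, above the complex of the two partners. The blind forecast of 13.0 kcal/mol for the barrier in electronic energy above the complex of the two partners at ωB97M-V/def2-TZVP//B3LYP-D3(BJ)/def2-SVP in the gas phase turned out 0.9 kcal/mol too low, which counts as a hit.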